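Which of four ways of joining two molecules has the smallest barrier?

I start with the furan `CO[c:7]1o[cH:6][cH:5][cH:4]1`. The methoxy group sits on C7. The ring oxygen links C7 to C6, and C4 and C5 complete the five-membered ring. The partner is the imine `C/[N:1]=[CH:9]/C1OCCO1`. N1 carries a methyl group, C9 carries the dioxolane ring, and C9-N1 is the double bond.

The furan reacts at C6 and C7, the two carbons beside the ring oxygen. The imine reacts at N1 and C9. I see two ways to pair these four atoms. On the meta paths, C6-C9 forms and C7-N1 forms, as in `CO[c:7]1o[cH:6][cH:5][cH:4]1.C/[N:1]=[CH:9]/C1OCCO1>>CO[C@:7]12O[C@H:6]([CH:5]=[CH:4]1)[C@H:9](C1OCCO1)[N:1]2C`. On the ortho paths, C7-C9 forms and C6-N1 forms, as in `CO[c:7]1o[cH:6][cH:5][cH:4]1.C/[N:1]=[CH:9]/C1OCCO1>>CO[C@@:7]12O[C@@H:6]([CH:5]=[CH:4]1)[N:1](C)[C@H:9]2C1OCCO1`. Both pairings do the same to the old bonds. C9-N1 drops to a single bond. C5-C4 rises to a double bond, while C6-C5 and C4-C7 drop to single bonds. In every product the ring oxygen still joins C6 and C7, now as a bridge across a new six-membered ring.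

Each pairing also comes in an endo and an exo form. That makes four paths: endo meta, endo ortho, exo meta and exo ortho. The exo meta product is `CO[C@]12C=C[C@H](O1)[C@H](C1OCCO1)N2C`, and the exo ortho product is `CO[C@@]12C=C[C@@H](O1)N(C)[C@H]2C1OCCO1`. On all four paths the reacting atoms form a ring of six atoms at the transition state.

Three questions are open. How far has each new bond come at each transition state? How high is each barrier? What goes along with the barrier?

I need a measure for the bonds. The bond orders are of Wiberg's kind, in the IAO basis, at B3LYP-D3(BJ)/def2-SVP.

I take the endo meta path first. C6-C9 has covered 63% of the way to its product bond order at the transition state of the endo meta path, and C7-N1 has covered 29% of the way to its product bond order. On average the two forming bonds stand at 46% of their change in bond order.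

Now I turn to the endo ortho path, with its other pair of bonds. C7-C9 has covered 53% of the way to its product bond order at the transition state of the endo ortho path, and C6-N1 has covered 41% of the way to its product bond order.

Next comes the exo meta path. C6-C9 has covered 53% of the way to its product bond order at the transition state of the exo meta path, and C7-N1 has covered 36% of the way to its product bond order.

The exo ortho path remains. C7-C9 has covered 47% of the way to its product bond order at the transition state of the exo ortho path, and C6-N1 has covered 48% of the way to its product bond order.

Now for the barriers themselves. Unless something else is named, barriers are counted from the separated molecules and given in electronic energy, in the gas phase, at ωB97M-V/def2-TZVP//B3LYP-D3(BJ)/def2-SVP. In rising order of the barrier in electronic energy above the separated molecules at ωB97M-V/def2-TZVP//B3LYP-D3(BJ)/def2-SVP in the gas phase: the exo meta path, 17.8 kcal/mol; the endo meta path, 23.1 kcal/mol; the exo ortho path, 26.8 kcal/mol, and the endo ortho path, 27.3 kcal/mol, about the same.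

I compare the two meta paths directly, as they differ only in endo and exo. The barrier in electronic energy above the separated molecules at ωB97M-V/def2-TZVP//B3LYP-D3(BJ)/def2-SVP in the gas phase of the exo meta path lies 5.3 kcal/mol below that of the endo meta path. The exo meta path is favoured over the endo meta path, of the paths computed.

Next I set the exo meta path beside each ortho path. The barrier in electronic energy above the separated molecules at ωB97M-V/def2-TZVP//B3LYP-D3(BJ)/def2-SVP in the gas phase of the exo meta path lies 9.0 kcal/mol below that of the exo ortho path. The barrier in electronic energy above the separated molecules at ωB97M-V/def2-TZVP//B3LYP-D3(BJ)/def2-SVP in the gas phase of the exo meta path lies 9.5 kcal/mol below that of the endo ortho path.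

I also want the meta pair at the level of the geometries. The exo meta path has a barrier on the exo meta path of 13.6 kcal/mol in electronic energy above the separated molecules at B3LYP-D3(BJ)/def2-SVP in the gas phase. The endo meta path has a barrier on the endo meta path of 18.0 kcal/mol in electronic energy above the separated molecules at B3LYP-D3(BJ)/def2-SVP in the gas phase.

What sets the four transition states apart? I ask how evenly the two new bonds form on each path. In rising order of the synchronicity at the transition state: the endo meta path, 0.64; the exo meta path, 0.80; the endo ortho path, 0.87; the exo ortho path, 0.99.

I go back to the endo meta path and its pair of bonds. C6-C9 is further along than C7-N1 at the transition state of the endo meta path. The exo ortho path gets the same question. C6-N1 and C7-C9 are about equally far along at the transition state of the exo ortho path.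

Where does each saddle point stand between its two ends? The transition state is central in all four paths.

That leaves the products. How do the four paths end, measured from the same two molecules? In rising order of the reaction energy in electronic energy between the separate, relaxed molecules of the two sides at ωB97M-V/def2-TZVP//B3LYP-D3(BJ)/def2-SVP in the gas phase: the exo meta path, -14.1 kcal/mol; the endo meta path, -10.3 kcal/mol; the exo ortho path, -7.9 kcal/mol, and the endo ortho path, -7.5 kcal/mol, about the same.

Does the reaction energy go along with the barrier here?

Among the four paths, in every pair that differs in both, the lower barrier in electronic energy above the separated molecules at ωB97M-V/def2-TZVP//B3LYP-D3(BJ)/def2-SVP in the gas phase goes with the lower reaction energy between the separate, relaxed molecules of the two sides.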